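Two bonds have to change in `C[C@H:7]([CH:6]=[CH2:4])[CH2:1][C:5](F)=[CH2:3]>>C/[CH:7]=[CH:6]\[CH2:4][CH2:3][C:5](F)=[CH2:1]`: C4-C3 forms and C7-C1 breaks. The step drawn here, read from left to right, is a Cope rearrangement. The drawn structures show what goes with these two bonds: C6-C7 rises to a double bond and C1-C5 rises to a double bond, whereas C4-C6 drops to a single bond and C5-C3 drops to a single bond. The methyl group stays on C7 and the fluorine atom stays on C5. The saddle point between the two structures was located by optimisation at B3LYP-D3(BJ)/def2-SVP, and the minima on both sides come from that level too. At the saddle point the reacting atoms form a ring of six atoms, and its shape is chair. Each further level named here is a single point on those geometries, with the structures left as they are. Two questions are open. How high is the barrier, and on which side of zero does the reaction energy lie? And how far does each number differ from one level to the next?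

Here the level is B3LYP-D3(BJ)/def2-SVP in the gas phase, energies are told in electronic energy and a barrier is measured from the reactant at its lowest located minimum, save where something else is named. For the passage from the reactant to the saddle point, the calculation gives a barrier that comes to 33.4 kcal/mol in electronic energy above the reactant at its lowest located minimum at B3LYP-D3(BJ)/def2-SVP in the gas phase. The step as a whole carries a reaction energy that comes to -2.2 kcal/mol in electronic energy between the reactant and the product, each at its lowest located minimum at B3LYP-D3(BJ)/def2-SVP in the gas phase.

The next level to examine is B3LYP/def2-SVP, which keeps the basis set and leaves out the dispersion term. The single point there yields a barrier that comes to 36.7 kcal/mol in electronic energy above the reactant at its lowest located minimum at B3LYP/def2-SVP//B3LYP-D3(BJ)/def2-SVP in the gas phase. Between the two ends of the step stands a reaction energy that comes to -2.0 kcal/mol in electronic energy between the reactant and the product, each at its lowest located minimum at B3LYP/def2-SVP//B3LYP-D3(BJ)/def2-SVP in the gas phase. At B3LYP-D3(BJ)/def2-SVP, in electronic energy, the D3(BJ) dispersion term lowers the barrier, counted from the reactant at its lowest located minimum, by 3.3 kcal/mol.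

A change of basis set leads to B3LYP/6-31G(d). This single point yields a barrier that comes to 36.0 kcal/mol in electronic energy above the reactant at its lowest located minimum at B3LYP/6-31G(d)//B3LYP-D3(BJ)/def2-SVP in the gas phase. The two ends of the step are then related by a reaction energy that comes to -2.0 kcal/mol in electronic energy between the reactant and the product, each at its lowest located minimum at B3LYP/6-31G(d)//B3LYP-D3(BJ)/def2-SVP in the gas phase. Set beside the level of the geometry, from B3LYP-D3(BJ)/def2-SVP to B3LYP/6-31G(d)//B3LYP-D3(BJ)/def2-SVP the barrier, counted from the reactant at its lowest located minimum, rises by 2.6 kcal/mol; both barriers are in electronic energy in the gas phase.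

Another functional comes next, taken with two basis sets. With the first of these the calculation arrives at a barrier that comes to 39.8 kcal/mol in electronic energy above the reactant at its lowest located minimum at ωB97X-D/6-311+G(d,p)//B3LYP-D3(BJ)/def2-SVP in the gas phase. The step as a whole has a reaction energy that comes to -1.1 kcal/mol in electronic energy between the reactant and the product, each at its lowest located minimum at ωB97X-D/6-311+G(d,p)//B3LYP-D3(BJ)/def2-SVP in the gas phase. As a shift, from B3LYP-D3(BJ)/def2-SVP to ωB97X-D/6-311+G(d,p)//B3LYP-D3(BJ)/def2-SVP the barrier, counted from the reactant at its lowest located minimum, rises by 6.4 kcal/mol; both barriers are in electronic energy in the gas phase. The second basis set gives a barrier that comes to 40.3 kcal/mol in electronic energy above the reactant at its lowest located minimum at ωB97X-D/def2-TZVP//B3LYP-D3(BJ)/def2-SVP in the gas phase. For the whole step it gives a reaction energy that comes to -1.2 kcal/mol in electronic energy between the reactant and the product, each at its lowest located minimum at ωB97X-D/def2-TZVP//B3LYP-D3(BJ)/def2-SVP in the gas phase. The matching shift is a clause of its own: from B3LYP-D3(BJ)/def2-SVP to ωB97X-D/def2-TZVP//B3LYP-D3(BJ)/def2-SVP the barrier, counted from the reactant at its lowest located minimum, rises by 6.9 kcal/mol; both barriers are in electronic energy in the gas phase.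

One further functional remains, and the single point with it yields a barrier that comes to 40.1 kcal/mol in electronic energy above the reactant at its lowest located minimum at ωB97M-V/def2-TZVP//B3LYP-D3(BJ)/def2-SVP in the gas phase. Reactant and product are related there by a reaction energy that comes to -0.7 kcal/mol in electronic energy between the reactant and the product, each at its lowest located minimum at ωB97M-V/def2-TZVP//B3LYP-D3(BJ)/def2-SVP in the gas phase. Against the level of the geometry, from B3LYP-D3(BJ)/def2-SVP to ωB97M-V/def2-TZVP//B3LYP-D3(BJ)/def2-SVP the barrier, counted from the reactant at its lowest located minimum, rises by 6.7 kcal/mol; both barriers are in electronic energy in the gas phase.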